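`CCOC(=O)c1cccc(-[c:2]2[n:7][s:9][c:1](=O)[o:8]2)c1`

Question: how high is the barrier of the step drawn here, and how does that number vary with the kind of energy and the level?

The reactant is built on a five-membered ring with an aryl group attached. C2 bears the aryl ring, and the ethyl ester group stands meta to that link. N7 joins C2 to S9, while C1 carries a carbonyl oxygen and lies between S9 and O8. The reaction as drawn is `CCOC(=O)c1cccc(-[c:2]2[n:7][s:9][c:1](=O)[o:8]2)c1>>CCOC(=O)c1cccc([C:2]#[N+:7][S-:9])c1.O=[C:1]=[O:8]`.

As drawn, from left to right, this step is a loss of carbon dioxide from a 1,3,4-oxathiazol-2-one to a nitrile sulfide.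

Both C2-O8 and S9-C1 break, which leaves C2, N7 and S9 as a chain on the aryl ring. C1 and O8 depart with the carbonyl oxygen as carbon dioxide.

From the structures one would expect the carbon dioxide to pull the reaction energy down hard. The forecaster reasoned that the nitrile sulfide would be a high-energy dipole costing roughly what the carbon dioxide gains back. It concluded that the electronic reaction energy should be uphill. The forecaster pictured a concerted, partly charge-separated transition state with no strong driving force along the path, and it expected the barrier to stand above the reaction energy.

To put numbers on the step: unless something else is named, an energy here is an electronic energy at ωB97M-V/def2-TZVP on geometries from B3LYP-D3(BJ)/def2-SVP in the gas phase, and a barrier is counted from the reactant at its lowest located minimum. For the saddle point the calculation gives a barrier of 42.0 kcal/mol in electronic energy above the reactant at its lowest located minimum at ωB97M-V/def2-TZVP//B3LYP-D3(BJ)/def2-SVP in the gas phase. The blind forecast of 34.0 kcal/mol for the barrier in electronic energy above the reactant at its lowest located minimum at ωB97M-V/def2-TZVP//B3LYP-D3(BJ)/def2-SVP in the gas phase came out 8.0 kcal/mol too low.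

Zero-point energy comes in next, with a barrier of 39.9 kcal/mol in electronic energy with zero-point energy above the reactant at its lowest located minimum at ωB97M-V/def2-TZVP//B3LYP-D3(BJ)/def2-SVP in the gas phase. Enthalpy brings a barrier of 40.4 kcal/mol in enthalpy above the reactant at its lowest located minimum at ωB97M-V/def2-TZVP//B3LYP-D3(BJ)/def2-SVP in the gas phase. The harmonic treatment yields a barrier of 38.6 kcal/mol in free energy (harmonic, 1 atm) above the reactant at its lowest located minimum at ωB97M-V/def2-TZVP//B3LYP-D3(BJ)/def2-SVP in the gas phase.

The treatment of low modes after Grimme gives each vibration an entropy between that of a harmonic oscillator and that of a free rotor, closer to the rotor the softer the vibration, and it leaves zero-point energy and enthalpy harmonic. With it the step shows a barrier of 39.0 kcal/mol in free energy (low modes after Grimme, 1 atm) above the reactant at its lowest located minimum at ωB97M-V/def2-TZVP//B3LYP-D3(BJ)/def2-SVP in the gas phase. In the other standard state the harmonic treatment yields a barrier of 38.6 kcal/mol in free energy (harmonic, 1 M) above the reactant at its lowest located minimum at ωB97M-V/def2-TZVP//B3LYP-D3(BJ)/def2-SVP in the gas phase. The treatment after Grimme there yields a barrier of 39.0 kcal/mol in free energy (low modes after Grimme, 1 M) above the reactant at its lowest located minimum at ωB97M-V/def2-TZVP//B3LYP-D3(BJ)/def2-SVP in the gas phase.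

The same geometries serve for the other levels, where the barrier in electronic energy above the reactant at its lowest located minimum in the gas phase, always with the saddle point and the minima on both sides as optimised at B3LYP-D3(BJ)/def2-SVP, comes to 34.2 kcal/mol at B3LYP-D3(BJ)/def2-SVP, 40.8 kcal/mol at M06-2X/def2-TZVP, 40.4 kcal/mol at PBE0-D3(BJ)/def2-SVP, 40.9 kcal/mol at ωB97X-D/def2-SVP and 42.0 kcal/mol at ωB97M-V/def2-TZVP. Set against the geometry's own level, going from B3LYP-D3(BJ)/def2-SVP to M06-2X/def2-TZVP//B3LYP-D3(BJ)/def2-SVP, in electronic energy in the gas phase, raises the barrier, counted from the reactant at its lowest located minimum, by 6.6 kcal/mol. In the same comparison, going from B3LYP-D3(BJ)/def2-SVP to PBE0-D3(BJ)/def2-SVP//B3LYP-D3(BJ)/def2-SVP, in electronic energy in the gas phase, raises the barrier, counted from the reactant at its lowest located minimum, by 6.2 kcal/mol. The third pairing is this one: going from B3LYP-D3(BJ)/def2-SVP to ωB97X-D/def2-SVP//B3LYP-D3(BJ)/def2-SVP, in electronic energy in the gas phase, raises the barrier, counted from the reactant at its lowest located minimum, by 6.7 kcal/mol.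

The last question is where the step leads. The step has a reaction energy in electronic energy between the minima at the two ends of the path at B3LYP-D3(BJ)/def2-SVP in the gas phase that comes to 8.7 kcal/mol. It also has a reaction energy in electronic energy between the minima at the two ends of the path at ωB97M-V/def2-TZVP//B3LYP-D3(BJ)/def2-SVP in the gas phase that comes to 17.6 kcal/mol. Its two sides show a reaction energy in electronic energy between the separate, relaxed molecules of the two sides at ωB97M-V/def2-TZVP//B3LYP-D3(BJ)/def2-SVP in the gas phase that comes to 22.2 kcal/mol. The blind forecast of 9.0 kcal/mol for the reaction energy in electronic energy between the separate, relaxed molecules of the two sides at ωB97M-V/def2-TZVP//B3LYP-D3(BJ)/def2-SVP in the gas phase came out 13.2 kcal/mol too low.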